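Which groups sit on the reacting atoms of `Clc1ccc([S@:3]([CH2:4][CH:9]=[CH2:2])=[O:5])cc1>>Clc1ccc([S:3][O:5][CH2:2][CH:9]=[CH2:4])cc1`? In the reactant `[CH2:2]=[CH:9][CH2:4][S@:3](=[O:5])c1ccc(Cl)cc1`, sulfur S3 bears three groups: oxygen O5 through a double bond, the methylene carbon C4, and a benzene ring with a chlorine para to the sulfur. As drawn, S3 is a stereocentre. C4 is joined to C9, a carbon that carries one hydrogen, and C9 is doubly bonded to the terminal methylene carbon C2. The three carbons C4, C9 and C2 form an open chain with its double bond at the end remote from sulfur.

As drawn, from left to right, this step is a [2,3]-sigmatropic rearrangement of an allylic sulfoxide or selenoxide (the Mislow-Evans type).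

Which bonds change between the labelled atoms? One bond forms, one breaks, and three others change order. C2-O5 forms, joining the oxygen to the terminal carbon of the chain. C4-S3 breaks, which detaches the chain from sulfur at its other end. C9-C4 rises to a double bond, C2-C9 drops to a single bond, and S3-O5 drops to a single bond. The chlorine-bearing ring stands outside these changes and stays on S3 on both sides.

Which atoms take part at the saddle point? There S3, C4, C9, C2 and O5 form a ring of five atoms.

What is new in the product? In `[CH2:4]=[CH:9][CH2:2][O:5][S:3]c1ccc(Cl)cc1`, O5 stands between S3 and C2, and C4 is now the terminal methylene carbon of the double bond. S3 bears two groups, the oxygen and the benzene ring.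

Counted from the reactant at its lowest located minimum: electronic energies, gas phase, geometries from B3LYP-D3(BJ)/def2-SVP throughout. 11.4 kcal/mol at B3LYP-D3(BJ)/def2-SVP, 23.8 kcal/mol at ωB97M-V/def2-TZVP: this step's barrier moves by +12.4 kcal/mol between the two. In its class, 99 steps computed alike, the same change comes to +12.1 kcal/mol in the median and to between +7.3 kcal/mol and +13.6 kcal/mol in eight of ten: this step lies inside that span. In eight of ten or more of these steps the class's median, added to the barrier at B3LYP-D3(BJ)/def2-SVP, gave the barrier at ωB97M-V/def2-TZVP to within 4.8 kcal/mol: on a next step of the class computed alike allow for that much. For this step the sum is 23.5 kcal/mol and the barrier at ωB97M-V/def2-TZVP 23.8 kcal/mol: 0.3 kcal/mol apart, within the allowance; with nothing added the two barriers lie 12.4 kcal/mol apart; this step is itself among the 99 steps counted.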